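What the forecaster could see: the structures, the bonds that change, the level and the medium. What it could not see: any number of the calculation. So these notes start where it started, with the drawing.

The reaction as drawn: `CCC[N-:1]/[N+:4](C)=[N:3]/C.C[C:6]#[CH:2]>>CCC[N:1]1[N:4](C)[N:3](C)[CH:2]=[C:6]1C`.

The step drawn here, read from left to right, is a 1,3-dipolar cycloaddition of an azimine to an alkyne.

Partner A is `CCC[N-:1]/[N+:4](C)=[N:3]/C`, which bears N1, N3 and N4, and partner B is `[CH:2]#[C:6]C`, which bears C2 and C6.

Reading the drawing atom by atom: N1 carries the propyl group and the formal negative charge. N4 is the middle atom of the nitrogen chain, with a methyl group and the formal positive charge, and it is double-bonded to N3, which carries the other methyl group. On the alkyne, C2 is the terminal carbon with its hydrogen and C6 carries the methyl group. Two bonds form, N3-C2 and N1-C6, so a five-membered ring closes through N1, N4, N3, C2 and C6. In the ring as drawn, C2-C6 is a double bond where the alkyne had a triple bond, and N3-N4 drops to a single bond.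

Now the forecaster's line of thought. It reasoned that the occupied orbital of the nitrogen chain should attack the empty orbital of the alkyne. The forecaster thought an alkyne would be a somewhat unwilling partner, and it argued that partner A would be unpolarized by any withdrawing group. The forecaster inferred a barrier height from these two points.

On the forming bonds, the forecaster expected two different lengths. It reasoned that N3-C2 should be the more advanced bond, since that bond would join the nitrogen with only a methyl group to the unsubstituted alkyne carbon. The forecaster thought the propyl group on N1 and the methyl group on C6 would get in each other's way, and that this would hold N1-C6 longer.

The forecaster concluded that the transition state should be early. It reasoned that both bonds should still be long at that point, that the alkyne should keep its triple-bond character largely intact, and that the ring closure should release a great deal of energy.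

Now to the calculation. It locates a saddle point with a single imaginary frequency of 429i cm-1, and the path runs in one stage. The reacting atoms there form a ring of five atoms.

The energies next. The level is ωB97M-V/def2-TZVP//B3LYP-D3(BJ)/def2-SVP in the gas phase, the energies are given in electronic energy and a barrier is counted from the complex of the two partners, unless something else is named. The ring closure comes with a reaction energy of -42.7 kcal/mol in electronic energy between the minima at the two ends of the path at ωB97M-V/def2-TZVP//B3LYP-D3(BJ)/def2-SVP in the gas phase.

What does it cost to distort the two partners? The electronic distortion energy of partner B at B3LYP-D3(BJ)/def2-SVP in the gas phase, 11.2 kcal/mol, is smaller than that of partner A, 18.3 kcal/mol. Against that stands an electronic interaction energy of -13.9 kcal/mol between the two distorted partners at the transition state at B3LYP-D3(BJ)/def2-SVP in the gas phase.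

The calculation also has a barrier of 15.5 kcal/mol in electronic energy above the separated molecules at B3LYP-D3(BJ)/def2-SVP in the gas phase. For the step itself, the climb comes out as a barrier of 23.7 kcal/mol in electronic energy above the complex of the two partners at ωB97M-V/def2-TZVP//B3LYP-D3(BJ)/def2-SVP in the gas phase. The blind forecast of 16.0 kcal/mol for the barrier in electronic energy above the complex of the two partners at ωB97M-V/def2-TZVP//B3LYP-D3(BJ)/def2-SVP in the gas phase lies 7.7 kcal/mol under the calculated value.

Geometry now, one new bond at a time. The product has N3-C2 measuring 1.40 Å at the product end of the path, and the saddle point has N3-C2 measuring 2.09 Å at the transition state. The forecast of 2.15 Å for N3-C2 is 0.06 Å longer than the calculated value and counts as a hit.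

Same two places for the other new bond: the ring has N1-C6 measuring 1.45 Å at the product end of the path, and the optimised saddle point has N1-C6 measuring 2.22 Å at the transition state. The forecast of 2.35 Å for N1-C6 is 0.13 Å longer than the calculated value and counts as a hit.

How far have the bonds come? The charges are IAO charges and the bond orders are of Wiberg's kind, in the IAO basis, at B3LYP-D3(BJ)/def2-SVP. The new bonds stand at a bond order of 0.38 for N3-C2 at the transition state and a bond order of 0.31 for N1-C6. The bonds present from the start stand at a bond order of 2.46 for C2-C6, a bond order of 1.28 for N3-N4 and a bond order of 1.31 for N1-N4.

Progress along the way to the ring: N3-C2 has covered 34% of the way to its product bond order, and N1-C6 has covered 31% of the way to its product bond order. N3-C2 and N1-C6 are about equally far along at the transition state, with a synchronicity of 0.95 at the transition state. The motion across the saddle point tells the same bonds apart like this: N3-C2 makes up 49% of the stretching of the two forming bonds in the imaginary mode, and N1-C6 makes up 51% of the stretching of the two forming bonds in the imaginary mode. The two forming bonds have made 33% of their change in bond order on average at the transition state. The blind forecast that the transition state would be early holds: the saddle point is early.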